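Which carbon of the triple bond ends up holding the sulfur? Start with the two molecules, `C[C:9]#[CH:5]` and `N#CC[S:2][OH:6]`. The alkyne is terminal: C9 carries the methyl group, and C5 carries its own hydrogen. The partner has S2 bonded to a cyanomethyl group and to O6, and O6 holds H6.

Look at what has to happen. H6 must leave O6 and land on one alkyne carbon, and S2 must bond to the other one. The two carbons are different, and that gives a fork with two possible products.

The C9 path is drawn as `C[C:9]#[CH:5].N#CC[S:2][OH:6]>>C[C:9](=[CH2:5])[S@:2](CC#N)=[O:6]`. Here C9-S2 forms, C5-H6 forms and O6-H6 breaks, and the product is `[CH2:5]=[C:9](C)[S@@:2](=[O:6])CC#N`, with the sulfur on the carbon that holds the methyl group and a methylene end left on the double bond. The C5 path is drawn as `C[C:9]#[CH:5].N#CC[S:2][OH:6]>>C/[CH:9]=[CH:5]/[S@@:2](CC#N)=[O:6]`. Here C5-S2 forms, C9-H6 forms and O6-H6 breaks, and the product is `C/[CH:9]=[CH:5]/[S@:2](=[O:6])CC#N`, with the sulfur on the end carbon and the methyl group on the other carbon of the double bond. In each product C5-C9 is a double bond where the alkyne had a triple bond, and S2-O6 is a double bond where the partner had a single bond. Each path is drawn as one step, and the list of bonds reads alike on both with C5 and C9 swapped.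

That leaves three plain questions for a chemist weighing the two products. How do the atoms stand at each transition state? How high is each barrier, counted from the same starting pair? And what, if anything, tells the two transition states apart?

Take the transition states one at a time. A word on terms: bond orders are Wiberg bond orders in the IAO basis and charges are IAO charges, at B3LYP-D3(BJ)/def2-SVP. On the C9 path the two alkyne carbons carry a charge of -0.34 e on C5 at the transition state of the sulfur at more substituted carbon path and a charge of 0.03 e on C9. As for H6, at the transition state of the sulfur at more substituted carbon path, O6-H6 and C5-H6 are about equally far along. On the C5 path the two alkyne carbons carry a charge of -0.13 e on C9 at the transition state of the sulfur at less substituted carbon path and a charge of -0.21 e on C5. As for H6 here, O6-H6 and C9-H6 are about equally far along at the transition state of the sulfur at less substituted carbon path. Both paths break O6-H6, and each hands H6 to a different carbon.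

Now the heights. Energies come next: the level is ωB97M-V/def2-TZVP//B3LYP-D3(BJ)/def2-SVP in the gas phase, the energies are given in electronic energy and a barrier is counted from the separated molecules, unless something else is named. Put the two paths side by side: going from the sulfur at less substituted carbon path to the sulfur at more substituted carbon path lowers the barrier in electronic energy above the separated molecules at ωB97M-V/def2-TZVP//B3LYP-D3(BJ)/def2-SVP in the gas phase by 3.1 kcal/mol, from 19.3 kcal/mol to 16.2 kcal/mol. Between these two, the sulfur at more substituted carbon path is favoured over the sulfur at less substituted carbon path, of the paths computed.

What tells the two transition states apart? Start at the sulfur, the atom that takes a new carbon partner on both paths: the charge on S2 at the transition state of the sulfur at more substituted carbon path, 0.59 e, is more negative than that at the transition state of the sulfur at less substituted carbon path, 0.62 e. Where on the path do they stand? The transition state is central in both paths. And the overall progress of the bonds? The two paths are about the same in the mean share of their change in bond order that the three forming and breaking bonds have made, the charge on O6, the charge on H6 and the synchronicity, all at the transition state. The two products come next: the reaction energy in electronic energy between the separate, relaxed molecules of the two sides at ωB97M-V/def2-TZVP//B3LYP-D3(BJ)/def2-SVP in the gas phase on the sulfur at less substituted carbon path, -28.4 kcal/mol, and that on the sulfur at more substituted carbon path, -27.7 kcal/mol, are about the same. One pair of barriers remains: the barrier in electronic energy above the separated molecules at B3LYP-D3(BJ)/def2-SVP in the gas phase on the sulfur at less substituted carbon path, 13.1 kcal/mol, is higher than that on the sulfur at more substituted carbon path, 9.6 kcal/mol.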